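What the forecaster could see were the two structures, the bonds that change, the level and the medium; what it could not see was any number of the calculation. The step as drawn is `C1CC12[CH:5]=[CH:1][CH:9]=[CH:8]2.c1coc([CH:2]=[O:7])n1>>c1coc([C@H:2]2[C@@H:5]3C4(CC4)[C@@H:8]([CH:9]=[CH:1]3)[O:7]2)n1`. As drawn, from left to right, this step is a hetero-Diels-Alder reaction of a diene with a heterodienophile. Partner A is `[CH:1]1=[CH:5]C2([CH:8]=[CH:9]1)CC2`, which bears C1, C5, C8 and C9, and partner B is `[O:7]=[CH:2]c1ncco1`, which bears C2 and O7.

What do the drawn structures show? Partner A is a five-membered carbon ring holding C5, C1, C9 and C8, and its fifth atom, bonded to both C5 and C8, is also a member of a three-membered ring. Partner B carries its aldehyde group, C2 and O7, on the ring carbon between the oxygen and the nitrogen of a five-membered ring. Two bonds form, C5-C2 and C8-O7. The carbonyl bond C2-O7 drops to a single bond, C5-C1 and C9-C8 drop to single bonds, and C1-C9 rises to a double bond. In the product, three bridges link C5 and C8: C2 and O7, then C1 and C9, then the spiro carbon.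

How high should the barrier be? The forecaster reasoned that an unactivated carbonyl group should add slowly in the gas phase. It reasoned that the electron-poor ring on the aldehyde should help somewhat, and it expected a reactive diene to help as well. The forecaster concluded that the barrier should stand above that of the all-carbon case.

What should the two new bonds look like at the transition state? The forecaster reasoned that C5-C2 should be the short one because C2 should have the larger coefficient toward the highest occupied orbital of the diene. It thought the ring on the aldehyde should favour C2 as well. It judged that O7 should be the less polarizable end and mistook it for the less nucleophilic end (in a carbonyl group the oxygen is the more nucleophilic one), and it expected C8-O7 to stay long.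

Where on the path should the transition state stand? The forecaster concluded that a short C5-C2 balanced against a long C8-O7 should make it central.

What kind of path joins the two sides? The path runs in one stage, and its saddle point has a single imaginary frequency of 555i cm-1.

How long is the new carbon-carbon bond at that saddle point? The calculation finds C5-C2 at 1.98 Å at the transition state, against C5-C2 at 1.58 Å at the product end of the path. The blind forecast of 2.05 Å for C5-C2 at the transition state proved 0.07 Å too long, which counts as a hit.

And the new carbon-oxygen bond? The optimised saddle point has C8-O7 at 1.97 Å, and the path ends with C8-O7 at 1.46 Å at the product end of the path. The blind forecast of 2.45 Å for C8-O7 at the transition state proved 0.48 Å too long.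

The next question concerns bond orders, and for these charges are IAO charges and bond orders are Wiberg bond orders in the IAO basis, at B3LYP-D3(BJ)/def2-SVP. The saddle point carries a C5-C2 bond order of 0.51 at the transition state and a C8-O7 bond order of 0.40. Within the old framework it has a C1-C9 bond order of 1.51, a C5-C1 bond order of 1.29 and a C9-C8 bond order of 1.33. The carbonyl group stands at a C2-O7 bond order of 1.34.

How far along the path does this place the structure? C5-C2 stands at 54% of its change in bond order, and C8-O7 stands at 45% of its change in bond order. The two forming bonds have made 49% of their change in bond order on average, with a synchronicity of 0.90 at the transition state. The blind forecast that the transition state would be central holds: the transition state is central.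

Which pair of frontier orbitals lies closer? The gap from the HOMO of partner B to the LUMO of partner A at B3LYP-D3(BJ)/def2-SVP, 6.9 eV, is larger than the gap from the HOMO of partner A to the LUMO of partner B at B3LYP-D3(BJ)/def2-SVP, 3.5 eV.

Now the energies, and here the level is ωB97M-V/def2-TZVP//B3LYP-D3(BJ)/def2-SVP in the gas phase, energies are told in electronic energy and a barrier is measured from the separated molecules, save where something else is named. Bending each partner into its saddle-point shape has a price. The electronic distortion energy of partner A at B3LYP-D3(BJ)/def2-SVP in the gas phase, 25.9 kcal/mol, is larger than that of partner B, 15.8 kcal/mol. Set against that price stands an electronic interaction energy of -25.0 kcal/mol between the two distorted partners at the transition state at B3LYP-D3(BJ)/def2-SVP in the gas phase.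

What does the whole step release? The calculation arrives at a reaction energy that comes to -8.8 kcal/mol between the separate, relaxed molecules of the two sides, in electronic energy at ωB97M-V/def2-TZVP//B3LYP-D3(BJ)/def2-SVP in the gas phase.

How high is the climb? Level after level on the same structures (the saddle point and the minima on both sides, from B3LYP-D3(BJ)/def2-SVP), the barrier in electronic energy above the separated molecules in the gas phase reads 16.6 kcal/mol at B3LYP-D3(BJ)/def2-SVP, 16.0 kcal/mol at B3LYP-D3(BJ)/6-31G(d), 18.7 kcal/mol at M06-2X/6-311+G(d,p), 12.8 kcal/mol at PBE0-D3(BJ)/def2-SVP and 18.4 kcal/mol at ωB97M-V/def2-TZVP. The blind forecast of 22.0 kcal/mol for the barrier in electronic energy above the separated molecules at ωB97M-V/def2-TZVP//B3LYP-D3(BJ)/def2-SVP in the gas phase proved 3.6 kcal/mol too high.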